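`C/[N+:9]([O-:6])=[CH:5]/c1ccccc1F.C1[CH:3]=[CH:8]1`

Five atoms carry every change in this step: C5, N9 and O6 of `C/[N+:9]([O-:6])=[CH:5]/c1ccccc1F`, and C3 and C8 of `C1[CH:3]=[CH:8]1`. At the saddle point these reacting atoms form a ring of five, and its shape is exo. What has to happen within it can be read from the drawn structures. C5-C3 forms. O6-C8 forms. C5-N9 drops to a single bond, and C3-C8 drops to a single bond as well. The formal charges on N9 and O6 are gone in the product `C[N:9]1[O:6][C@H:8]2C[C@H:3]2[C@H:5]1c1ccccc1F`, where the three-membered carbon ring is still in place and shares the C3-C8 edge with the new heterocycle. The fluorophenyl group stays on C5 and the methyl group stays on N9.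

So much for the drawing. What must be known before any height is quoted? The convention comes before the figure: energies are given in electronic energy at B3LYP-D3(BJ)/def2-SVP in the gas phase, unless something else is named, and a barrier is counted from the separated molecules. The saddle point and the minima on both sides were optimised at B3LYP-D3(BJ)/def2-SVP, and every other level is a single point on those geometries.

How high is the saddle point at the geometry's own level? The answer is a 4.0 kcal/mol barrier in electronic energy above the separated molecules at B3LYP-D3(BJ)/def2-SVP in the gas phase. A sceptic stops here and asks what a number of this kind is worth when only one level has spoken. What does the same functional say once the basis set is changed? That single point yields an 8.3 kcal/mol barrier in electronic energy above the separated molecules at B3LYP-D3(BJ)/def2-TZVP//B3LYP-D3(BJ)/def2-SVP in the gas phase. And with another functional on the same basis set? Here the calculation finds a 9.8 kcal/mol barrier in electronic energy above the separated molecules at M06-2X/def2-TZVP//B3LYP-D3(BJ)/def2-SVP in the gas phase. And with the third? The result is an 8.4 kcal/mol barrier in electronic energy above the separated molecules at ωB97M-V/def2-TZVP//B3LYP-D3(BJ)/def2-SVP in the gas phase.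

The reaction energy needs the same four questions, in the same order. At the geometry's own level the step has a reaction energy in electronic energy between the separate, relaxed molecules of the two sides at B3LYP-D3(BJ)/def2-SVP in the gas phase that comes to -49.7 kcal/mol. Next comes a reaction energy in electronic energy between the separate, relaxed molecules of the two sides at B3LYP-D3(BJ)/def2-TZVP//B3LYP-D3(BJ)/def2-SVP in the gas phase that comes to -43.4 kcal/mol. The third entry is a reaction energy in electronic energy between the separate, relaxed molecules of the two sides at M06-2X/def2-TZVP//B3LYP-D3(BJ)/def2-SVP in the gas phase that comes to -52.3 kcal/mol. The fourth is a reaction energy in electronic energy between the separate, relaxed molecules of the two sides at ωB97M-V/def2-TZVP//B3LYP-D3(BJ)/def2-SVP in the gas phase that comes to -55.4 kcal/mol.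

What remains is how far each barrier stands from the one at the geometry's own level, and in which direction. For the change of basis set alone, set against B3LYP-D3(BJ)/def2-SVP, B3LYP-D3(BJ)/def2-TZVP//B3LYP-D3(BJ)/def2-SVP raises the barrier, counted from the separated molecules, by 4.3 kcal/mol, both in electronic energy in the gas phase. For the second of the single points, set against B3LYP-D3(BJ)/def2-SVP, M06-2X/def2-TZVP//B3LYP-D3(BJ)/def2-SVP raises the barrier, counted from the separated molecules, by 5.9 kcal/mol, both in electronic energy in the gas phase. For the third, set against B3LYP-D3(BJ)/def2-SVP, ωB97M-V/def2-TZVP//B3LYP-D3(BJ)/def2-SVP raises the barrier, counted from the separated molecules, by 4.4 kcal/mol, both in electronic energy in the gas phase.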